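Student: What sits at the reacting atoms of these two molecules, and which bonds does this step make?

Tutor: Start with the nitrile, `CN(c1ccccc1)[C:2]#[N:6]`. Its carbon C2 is triple-bonded to N6 and carries one further group, a nitrogen bearing a methyl group and a phenyl ring. The other molecule is `[CH:1]#[N+:8][CH2-:5]`, a chain of three heavy atoms: C1 at one end with a single hydrogen, N8 in the middle with a formal positive charge, and C5 at the other end, a methylene end with a formal negative charge. The product is `CN(c1ccccc1)[C:2]1=[N:6][CH2:5][N:8]=[CH:1]1`. The step drawn here, read from left to right, is a 1,3-dipolar cycloaddition of a nitrile ylide to a nitrile. Take the new bonds one at a time. C1 of the ylide forms a new bond to C2 of the nitrile, and C5 forms a new bond to N6. Each end of the ylide has now found one atom of the cyano group. The drawing shows no bond that breaks outright. C2-N6 and C1-N8 each drop to a double bond in the product. N8 and C5 are both drawn neutral on the product side, where C5 is a methylene linking N6 and N8. The product holds a five-membered ring of three carbons and two nitrogens.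

Both levels are run on one set of geometries, from B3LYP-D3(BJ)/def2-SVP; the energies are electronic, in the gas phase; by reaction energy is meant the difference between the separate, relaxed molecules of the two sides. At M06-2X/def2-TZVP this step's reaction energy is -67.7 kcal/mol; at ωB97M-V/def2-TZVP it is -71.5 kcal/mol: a shift of -3.8 kcal/mol. Over 39 counted steps of this class, the median shift is -3.8 kcal/mol and eight of ten fall between -4.1 kcal/mol and -3.3 kcal/mol; this step, one of those counted, lies inside that span. For a further step of this class, the estimate of the reaction energy at ωB97M-V/def2-TZVP is the value at M06-2X/def2-TZVP less 3.8 kcal/mol, give or take 0.5 kcal/mol, that span's farthest reach from its median; that margin is on the change of level alone. On this step -67.7 kcal/mol less 3.8 kcal/mol gives -71.5 kcal/mol, which is the value computed at ωB97M-V/def2-TZVP to the tenth.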